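Notes on the tetrazole that loses dinitrogen. The reactant `c1ccc(-[c:2]2[n:1][n:5][n:4](-c3cccnc3)[n:9]2)cc1` is a five-membered ring of C2, N1, N5, N4 and N9. C2 carries the phenyl group and N4 carries the pyridyl group. N9 sits between those two substituted atoms, and N1 and N5 are the adjacent pair on the other side of the ring.

Two ring bonds break, C2-N1 and N4-N5. N1 and N5 leave as dinitrogen, `N#N`. What stays behind is `[C:2](#[N+:9][N-:4]c1cccnc1)c1ccccc1`, a chain with the phenyl group on C2, then N9, then N4 with the pyridyl group.

From the structures one can already reason about the cost. The forecaster reasoned that losing the ring and two of its bonds would be repaid only in part by the new triple bond of dinitrogen. It argued that the phenyl and pyridyl groups should help by conjugation with the emerging dipole. The forecaster concluded that the extrusion would still be hard and guessed a figure for the barrier.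

The two breaking bonds were expected to differ. The forecaster thought N4-N5 would lengthen first because a ring bond between two nitrogens should be intrinsically weaker. It also expected the pyridyl ring to accept electron density arriving at N4. The forecaster reasoned that C2-N1 would break later as the dinitrogen fragment swung away.

The forecaster pictured one transition state and no intermediate, so the path should run in one stage. It judged that the transition state would be central since the products should lie above the reactant in electronic energy.

Now the path, with two conventions to fix first. Barriers are counted from the minimum at the reactant end of the path; unless something else is named they are given in electronic energy, in the gas phase, at B3LYP-D3(BJ)/def2-SVP. Bond orders are Wiberg bond orders in the IAO basis and charges are IAO charges. Each stop below looks at the same two ring bonds, C2-N1 and N4-N5.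

First stop: the start of the stretch, where the eye goes straight to the two ring bonds. 1% into the stretch of the path in which the bonds change, the electronic energy at B3LYP-D3(BJ)/def2-SVP in the gas phase stands at 10.0 kcal/mol above the minimum at the reactant end of the path; C2-N1 is 1.38 Å long (bond order 1.26), N4-N5 is 1.44 Å long (1.15).

How high does the path go? The top of the climb comes out as a barrier in electronic energy above the minimum at the reactant end of the path at B3LYP-D3(BJ)/def2-SVP in the gas phase that comes to 37.1 kcal/mol. The same saddle point carries a barrier in electronic energy above the minimum at the reactant end of the path at ωB97M-V/def2-TZVP//B3LYP-D3(BJ)/def2-SVP in the gas phase that comes to 45.9 kcal/mol. On the height: the blind forecast of 40.0 kcal/mol for the barrier in electronic energy above the minimum at the reactant end of the path at B3LYP-D3(BJ)/def2-SVP in the gas phase lies 2.9 kcal/mol over the calculated value.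

Where does the saddle point sit along the way? The transition state lies at 59% of the stretch of the path in which the bonds change. As for its position, the blind forecast that the transition state would be central does not hold: judged by how far the bond changes have come, the transition state is late.

Do the two ring bonds change at once or one after the other? N4-N5 is half changed at 28% of the stretch of the path in which the bonds change; C2-N1 is half changed at 54% of that stretch. The blind forecast that N4-N5 would change before C2-N1 along the path holds: along the path C2-N1 lags behind N4-N5.

Next stop, on the way down toward the products: the same pair of ring bonds again, with N1 and N5 on their way out. 76% into the stretch of the path in which the bonds change, the electronic energy at B3LYP-D3(BJ)/def2-SVP in the gas phase stands at 32.8 kcal/mol above the minimum at the reactant end of the path; C2-N1 is 2.09 Å long (bond order 0.22), N4-N5 is 2.35 Å long (0.15).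

For the overall course of the reaction, the blind forecast that the path would run in one stage holds: along the path the bonds change in one stage.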